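Look at the reactant, `COC(=O)c1ccc(/[CH:2]=[CH:6]/[CH2:1][O:3][CH:7]=[CH2:9])cc1`, and read it from the benzene ring outward. You see a methyl ester group on the ring and, para to it, C2. That carbon carries the ring and one hydrogen, and it is double-bonded to C6. C6 is joined to C1, a methylene carbon, and C1 is joined to O3. On the far side of O3 stands C7, double-bonded to C9, and C9 is a bare methylene end. What sits on this chain of six atoms? The ring on C2 is the one substituent, apart from hydrogens. The ester group touches none of the reacting atoms.

What can this chain do? Its two ends can meet. Count what the structures demand: one bond forms and one breaks. C9-C2 forms and O3-C1 breaks. C7-O3 rises to a double bond, and so does C1-C6. C9-C7 drops to a single bond, and C6-C2 does the same. Written out, the change is `COC(=O)c1ccc(/[CH:2]=[CH:6]/[CH2:1][O:3][CH:7]=[CH2:9])cc1>>COC(=O)c1ccc([C@H:2]([CH2:9][CH:7]=[O:3])[CH:6]=[CH2:1])cc1`. In the product, C7 carries the oxygen as an aldehyde, and C2 holds the ring, the chain to C7 and a vinyl group.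

Where, then, is the fork? The list of changing bonds is identical on both paths, and the difference lies in the name of the arrangement. At the transition state the reacting atoms form a ring of six atoms, a chair on one path and a boat on the other. As drawn, the chair path leads to `[CH2:1]=[CH:6][C@@H:2]([CH2:9][CH:7]=[O:3])c1ccc(C(=O)OC)cc1` and the boat path to `[CH2:1]=[CH:6][C@H:2]([CH2:9][CH:7]=[O:3])c1ccc(C(=O)OC)cc1`, but these two are mirror images, and each path gives both from this achiral reactant.

What would you say from the structures alone? Here is a blind forecast made from them. The forecaster reasoned that the chair would keep the forming C9-C2 bond and the breaking O3-C1 bond staggered. It reasoned that the boat would bring these two partial bonds into eclipse. The forecaster judged that no tether or ring fusion would force a boat here. It thought that the remote ester group would act on both arrangements about equally. The forecaster expected that the chair path would have the lower barrier, and it guessed a definite size for the gap.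

Time for energies: what follows is electronic energy at ωB97M-V/def2-TZVP on geometries from B3LYP-D3(BJ)/def2-SVP in the gas phase wherever nothing else is named, with each barrier counted from the reactant at its lowest located minimum. On the order of the two barriers, the blind forecast that the chair path would have the lower barrier holds: the barrier in electronic energy above the reactant at its lowest located minimum at ωB97M-V/def2-TZVP//B3LYP-D3(BJ)/def2-SVP in the gas phase on the chair path, 33.7 kcal/mol, is lower than that on the boat path, 38.1 kcal/mol. How wide is the separation? The blind forecast of 5.0 kcal/mol for the gap by which the chair path would lie below the other, both barriers taken in electronic energy above the reactant at its lowest located minimum at ωB97M-V/def2-TZVP//B3LYP-D3(BJ)/def2-SVP in the gas phase, came out 0.6 kcal/mol too large, which counts as a hit. In the calculation, the barrier in electronic energy above the reactant at its lowest located minimum at ωB97M-V/def2-TZVP//B3LYP-D3(BJ)/def2-SVP in the gas phase of the boat path lies 4.4 kcal/mol above that of the chair path. On those two barriers, the chair path is favoured over the boat path, of the paths computed.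

Do the two paths end at different energies? The reaction energy in electronic energy between the separate, relaxed molecules of the two sides at ωB97M-V/def2-TZVP//B3LYP-D3(BJ)/def2-SVP in the gas phase on the chair path, -14.2 kcal/mol, and that on the boat path, -14.2 kcal/mol, are about the same.

Now go back to the two saddle points and ask how they are built. The bond orders are of Wiberg's kind, in the IAO basis and the charges are IAO charges, at B3LYP-D3(BJ)/def2-SVP. Where on its path does each one stand? The transition state is central in both paths. Next take the two bonds that carry the reaction, the one forming and the one breaking. On the chair path, O3-C1 is further along than C9-C2 at the chair transition state. Turn to the boat, and you find that O3-C1 is further along than C9-C2 at the boat transition state. Set the two saddle points side by side, and the two paths are about the same in the mean share of their change in bond order that the two forming and breaking bonds have made, the charge on C9, the charge on O3, the charge on C1 and the charge on C2, all at the transition state. What differs, then? The synchronicity at the boat transition state, 0.59, is smaller than that at the chair transition state, 0.67.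

One pair of barriers remains. The barrier in electronic energy above the reactant at its lowest located minimum at B3LYP-D3(BJ)/def2-SVP in the gas phase on the boat path, 31.6 kcal/mol, is higher than that on the chair path, 28.5 kcal/mol.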